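`C[C-:3]=[NH2+:9].C=NNC[CH3:5]`

Notes to self, straight from the drawing: a methyl group sits on C3, and C3 is double-bonded to N9, which carries two hydrogens. The whole step as drawn is `C[C-:3]=[NH2+:9].C=NNC[CH3:5]>>C=NNC[CH2:5][CH:3](C)[NH2:9]`. Steps of two public data sets, computed anew, with the same pattern of forming, breaking and order-changing bonds between the same elements make up its class.

In `C[C-:3]=[NH2+:9]`, C3 has a formal negative charge and N9 a formal positive one, so the molecule is neutral overall, with its two charges on neighbouring atoms. C3 carries no hydrogen as drawn, just the methyl group and N9. The partner `C=NNC[CH3:5]` is the ethyl hydrazone of formaldehyde: a terminal methylene carbon is double-bonded to a nitrogen, that nitrogen is bonded to a second nitrogen with one hydrogen, and the ethyl group sits on the second nitrogen. C5 is the terminal carbon of the ethyl group. It has three hydrogens, one of them H5, and its one carbon neighbour is the methylene carbon bonded to nitrogen. C5 carries no formal charge.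

C5-H5 breaks and C3-H5 forms, which hands H5 over to C3. C3-C5 forms in the same step, so two bonds form and one breaks. C3-N9 drops to a single bond, and the two formal charges are gone. At the saddle point C3, C5 and H5 make up a three-membered ring, and C3-N9 lies outside that ring. In the product `C=NNC[CH2:5][CH:3](C)[NH2:9]`, C3 is a saturated carbon bearing the methyl group, the former H5, C5 and N9 as an amino group, and C5 is now a methylene carbon. The hydrazone end is drawn the same on both sides.

Counted from the separated molecules: electronic energies, gas phase, geometries from B3LYP-D3(BJ)/def2-SVP throughout. +1.7 kcal/mol: by so much this step's barrier moves from M06-2X/def2-TZVP, 28.5 kcal/mol, to ωB97M-V/def2-TZVP, 30.2 kcal/mol. Of its class 48 steps are computed alike: for them that move has a median of +1.0 kcal/mol, and eight of ten lie between +0.1 kcal/mol and +1.9 kcal/mol: this step lies inside that span. In eight of ten or more of these steps the class's median, added to the barrier at M06-2X/def2-TZVP, gave the barrier at ωB97M-V/def2-TZVP to within 0.9 kcal/mol: on a next step of the class computed alike allow for that much. For this step the sum is 29.5 kcal/mol and the barrier at ωB97M-V/def2-TZVP 30.2 kcal/mol: 0.7 kcal/mol apart, within the allowance; without the median added the miss is 1.7 kcal/mol; this step is one of the 48 steps counted.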